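`O[C:6](=[O:3])[NH2:4].CO[C:8](C)=[CH2:2]`

Six atoms make up the ring in which the bonds change at the saddle point: C2, H4, N4, C6, O3 and C8. Two of them, C2 and C8, belong to the enol ether `[CH2:2]=[C:8](C)OC`. The other four belong to the carbamic acid `[NH2:4][C:6](=[O:3])O`.

What has to happen around this ring? H4 sits on N4 in the acid, and the N4-H4 bond breaks. The same hydrogen ends up on the methylene carbon, where C2-H4 forms. The carbonyl oxygen O3 attaches to the carbon that bears the methoxy and methyl groups, and C8-O3 forms. Within the acid, C6-O3 drops to a single bond and C6-N4 rises to a double bond. In the enol ether, C8-C2 drops to a single bond. The product is `[H]/N=C(\O)OC(C)(C)OC`, written with its labels as `[H]/[N:4]=[C:6](\O)[O:3][C:8](C)(OC)[CH3:2]`.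

How high is the saddle point of this single step, and from where is it counted? For everything below, the level is B3LYP-D3(BJ)/def2-SVP in the gas phase and the energies are given in electronic energy, unless something else is named; a barrier is counted from the separated molecules. Optimisation of the structures yields a barrier of 27.2 kcal/mol in electronic energy above the separated molecules at B3LYP-D3(BJ)/def2-SVP in the gas phase.

What is the share of the dispersion term in this number? With the term left out, the same structures have a barrier of 32.8 kcal/mol in electronic energy above the separated molecules at B3LYP/def2-SVP//B3LYP-D3(BJ)/def2-SVP in the gas phase. Put as a difference, at B3LYP-D3(BJ)/def2-SVP, in electronic energy, the D3(BJ) dispersion term lowers the barrier, counted from the separated molecules, by 5.6 kcal/mol.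

What does a single point with another functional and the triple-zeta basis set give? The calculation finds a barrier of 34.1 kcal/mol in electronic energy above the separated molecules at M06-2X/def2-TZVP//B3LYP-D3(BJ)/def2-SVP in the gas phase. As a shift, set against B3LYP-D3(BJ)/def2-SVP, M06-2X/def2-TZVP//B3LYP-D3(BJ)/def2-SVP raises the barrier, counted from the separated molecules, by 6.9 kcal/mol, both in electronic energy in the gas phase.

And the remaining level, again as a single point on these structures? Here the result is a barrier of 32.5 kcal/mol in electronic energy above the separated molecules at ωB97M-V/def2-TZVP//B3LYP-D3(BJ)/def2-SVP in the gas phase. For the shift, set against B3LYP-D3(BJ)/def2-SVP, ωB97M-V/def2-TZVP//B3LYP-D3(BJ)/def2-SVP raises the barrier, counted from the separated molecules, by 5.3 kcal/mol, both in electronic energy in the gas phase.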